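In the reaction `[CH:6]#[N+:7][S-:9].C=CC(=O)OC[CH:4]=[CH2:3]>>C=CC(=O)OC[C@H:4]1[CH:6]=[N:7][S:9][CH2:3]1`, C6 bears a single hydrogen and N7 stands between it and S9; S9 carries the formal negative charge and N7 the positive one. On the other partner, C3 is the terminal methylene end of an allyl group, and C4 bears the methylene that links it to the ester oxygen. The ester's own carbon-carbon double bond is drawn unchanged on both sides. As drawn, from left to right, this step is a 1,3-dipolar cycloaddition of a nitrile sulfide to an alkene. The new bonds are C6-C4 and S9-C3, and C4-C3 drops to a single bond. The product carries a five-membered ring with a carbon-nitrogen double bond inside it.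

The forecaster pictured the nitrile sulfide as a high-energy dipole that should add readily to a simple alkene. It expected a barrier above that of an activated alkene because the alkene would lack a conjugating group and the pairing of termini would be the less favourable one. The forecaster judged that turning the alkene double bond and the weak dipole into two new single bonds should make the step run downhill. It argued that the energy released should fall a little short of the nitrile oxide case because a carbon-sulfur bond would be weaker than a carbon-oxygen bond.

How high is the saddle point? Unless something else is named, an energy here is an electronic energy at ωB97M-V/def2-TZVP on geometries from B3LYP-D3(BJ)/def2-SVP in the gas phase, and a barrier is counted from the separated molecules. The calculation gives a barrier of 7.5 kcal/mol in electronic energy above the separated molecules at ωB97M-V/def2-TZVP//B3LYP-D3(BJ)/def2-SVP in the gas phase. The blind forecast of 14.0 kcal/mol for the barrier in electronic energy above the separated molecules at ωB97M-V/def2-TZVP//B3LYP-D3(BJ)/def2-SVP in the gas phase lies 6.5 kcal/mol over the calculated value.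

This is one saddle point, and its barrier can be quoted in several kinds of energy. The next kind brings a barrier of 9.0 kcal/mol in electronic energy with zero-point energy above the separated molecules at ωB97M-V/def2-TZVP//B3LYP-D3(BJ)/def2-SVP in the gas phase. The enthalpy of activation is the enthalpy of the saddle point minus that of the separated molecules, with zero-point and thermal vibrational energy included. Its value appears as a barrier of 8.0 kcal/mol in enthalpy above the separated molecules at ωB97M-V/def2-TZVP//B3LYP-D3(BJ)/def2-SVP in the gas phase. Free energy opens with a barrier of 20.1 kcal/mol in free energy (harmonic, 1 atm) above the separated molecules at ωB97M-V/def2-TZVP//B3LYP-D3(BJ)/def2-SVP in the gas phase. The treatment of low modes leads to a barrier of 20.7 kcal/mol in free energy (low modes after Grimme, 1 atm) above the separated molecules at ωB97M-V/def2-TZVP//B3LYP-D3(BJ)/def2-SVP in the gas phase. The standard state comes last: the harmonic treatment gives a barrier of 18.2 kcal/mol in free energy (harmonic, 1 M) above the separated molecules at ωB97M-V/def2-TZVP//B3LYP-D3(BJ)/def2-SVP in the gas phase, and the low-mode treatment gives a barrier of 18.8 kcal/mol in free energy (low modes after Grimme, 1 M) above the separated molecules at ωB97M-V/def2-TZVP//B3LYP-D3(BJ)/def2-SVP in the gas phase.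

The barrier also depends on the method applied to the same geometries. Keeping the structures of the saddle point and of the minima on both sides as B3LYP-D3(BJ)/def2-SVP gave them, the barrier in electronic energy above the separated molecules in the gas phase is 2.5 kcal/mol at B3LYP-D3(BJ)/def2-SVP, 2.0 kcal/mol at B3LYP-D3(BJ)/6-31G(d), 8.2 kcal/mol at ωB97X-D/6-311+G(d,p), 9.3 kcal/mol at ωB97X-D/def2-TZVP and 7.5 kcal/mol at ωB97M-V/def2-TZVP. Taken one at a time, the comparisons begin here: set against B3LYP-D3(BJ)/def2-SVP, B3LYP-D3(BJ)/6-31G(d)//B3LYP-D3(BJ)/def2-SVP moves the barrier, counted from the separated molecules, by 0.5 kcal/mol, which counts as about the same, both in electronic energy in the gas phase. Next in the series, set against B3LYP-D3(BJ)/def2-SVP, ωB97X-D/6-311+G(d,p)//B3LYP-D3(BJ)/def2-SVP raises the barrier, counted from the separated molecules, by 5.7 kcal/mol, both in electronic energy in the gas phase. The remaining comparison runs the same way: set against B3LYP-D3(BJ)/def2-SVP, ωB97X-D/def2-TZVP//B3LYP-D3(BJ)/def2-SVP raises the barrier, counted from the separated molecules, by 6.8 kcal/mol, both in electronic energy in the gas phase.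

Where does the step lead? The path ends with a reaction energy of -45.5 kcal/mol in electronic energy between the minima at the two ends of the path at ωB97M-V/def2-TZVP//B3LYP-D3(BJ)/def2-SVP in the gas phase. The geometry's own method gives a reaction energy of -36.9 kcal/mol in electronic energy between the minima at the two ends of the path at B3LYP-D3(BJ)/def2-SVP in the gas phase. The separate molecules show a reaction energy of -54.6 kcal/mol in electronic energy between the separate, relaxed molecules of the two sides at ωB97M-V/def2-TZVP//B3LYP-D3(BJ)/def2-SVP in the gas phase. On the overall energy change, the blind forecast of -46.0 kcal/mol for the reaction energy in electronic energy between the separate, relaxed molecules of the two sides at ωB97M-V/def2-TZVP//B3LYP-D3(BJ)/def2-SVP in the gas phase lies 8.6 kcal/mol over the calculated value.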